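Look at the ether `C/[CH:3]=[CH:8]/[CH2:5][O:2][c:4]1[cH:1][cH:9][c:7](-c2ccco2)[cH:6][cH:12]1` and read it from one end. A methyl group sits on C3, and C3 is double-bonded to C8. C8 is joined to the methylene carbon C5, C5 to O2, and O2 to the ring carbon C4. Next to C4 stands C12, a ring carbon that carries a hydrogen. Across the ring from C4, on C7, you find the furyl group.

What can these atoms do? Here is the change as drawn: `C/[CH:3]=[CH:8]/[CH2:5][O:2][c:4]1cc[c:7](-c2ccco2)[cH:6][cH:12]1>>C[C@@H:3]([CH:8]=[CH2:5])[C@H:12]1[C:4](=[O:2])C=C[C:7](c2ccco2)=[CH:6]1`. C12-C3 forms and O2-C5 breaks. C4-O2 rises to a double bond, C5-C8 rises to a double bond, and C8-C3 drops to a single bond. Inside the ring, C12-C4 and C12-C6 drop to single bonds and C6-C7 rises to a double bond.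

Is there a fork at all, when the bonds are the same? There is, and it goes by name: a chair path and a boat path. The six atoms C3, C8, C5, O2, C4 and C12 form the ring of the transition state, and they lie roughly as in the chair or the boat form of cyclohexane. Both paths start from the same ether. The chair path ends at `[CH2:5]=[CH:8][C@@H:3](C)[C@@H:12]1[CH:6]=[C:7](c2ccco2)[CH:9]=[CH:1][C:4]1=[O:2]`, the boat path at `[CH2:5]=[CH:8][C@H:3](C)[C@@H:12]1[CH:6]=[C:7](c2ccco2)C=C[C:4]1=[O:2]`, and the two drawings differ in their configuration at C3.

What should you expect from these drawings alone? The forecaster reasoned that the methyl group on C3 would sit pseudo-equatorially in the chair and cost almost nothing. The forecaster pictured a boat in which the two halves of the forming ring would eclipse each other. It thought that the p orbitals on C8 and C4 would repel there and that the methyl group would be pushed toward the ring face. The forecaster judged that the furyl group on C7 would stabilise the developing dienone equally on both paths. The forecaster argued that the rigid ring at one terminus would compress the chair advantage. It still expected that the eclipsing and the repulsion in the boat would remain. The forecaster expected that the chair path would have the lower barrier, and it guessed a size for the gap.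

The setting, unless another is named: electronic energy, ωB97M-V/def2-TZVP//B3LYP-D3(BJ)/def2-SVP, the gas phase, with a barrier measured from the reactant at its lowest located minimum. On the two barriers, the blind forecast that the chair path would have the lower barrier holds: the barrier in electronic energy above the reactant at its lowest located minimum at ωB97M-V/def2-TZVP//B3LYP-D3(BJ)/def2-SVP in the gas phase on the boat path, 42.7 kcal/mol, is higher than that on the chair path, 39.8 kcal/mol. The blind forecast of 3.0 kcal/mol for the gap by which the chair path would lie below the other, both barriers taken in electronic energy above the reactant at its lowest located minimum at ωB97M-V/def2-TZVP//B3LYP-D3(BJ)/def2-SVP in the gas phase, came out 0.1 kcal/mol too large, which counts as a hit.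

In the calculation, the barrier in electronic energy above the reactant at its lowest located minimum at ωB97M-V/def2-TZVP//B3LYP-D3(BJ)/def2-SVP in the gas phase of the boat path lies 2.9 kcal/mol above that of the chair path, and the chair path is favoured over the boat path, of the paths computed. And the products? The reaction energy in electronic energy between the reactant and the product, each at its lowest located minimum at ωB97M-V/def2-TZVP//B3LYP-D3(BJ)/def2-SVP in the gas phase on the chair path, 11.1 kcal/mol, and that on the boat path, 10.8 kcal/mol, are about the same.

Where do the two transition states differ? Walk along each path to its saddle point. On the chair path the optimised structure has lengths of 2.25 Å for C12-C3 and 2.24 Å for O2-C5 at the chair transition state. On the boat path you find lengths of 2.32 Å for C12-C3 and 2.38 Å for O2-C5 at the boat transition state.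

How far have the two bonds come? The bond orders are of Wiberg's kind, in the IAO basis, at B3LYP-D3(BJ)/def2-SVP. With that measure, the mean share of their change in bond order that the two forming and breaking bonds have made at the chair transition state, 57%, and that at the boat transition state, 59%, are about the same. The transition state is central in both paths.

Which of the two has moved on at each saddle point? O2-C5 is further along than C12-C3 at the chair transition state, and at the boat transition state, O2-C5 is further along than C12-C3. How evenly do they move, then? The synchronicity at the boat transition state, 0.58, is smaller than that at the chair transition state, 0.66.

Does the O2-C5 distance at the transition state go along with the barrier here?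

In this pair the lower barrier in electronic energy above the reactant at its lowest located minimum at ωB97M-V/def2-TZVP//B3LYP-D3(BJ)/def2-SVP in the gas phase goes with the shorter O2-C5 distance at the transition state.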